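What has to happen to the bonds in `CC(C)[C:3]#[CH:6].C[B:1](Cl)[Cl:7]>>CC(C)/[C:3](=[CH:6]/[B:1](C)Cl)[Cl:7]`?

C6-B1 and C3-Cl7 have to be made, and B1-Cl7 has to be broken. As drawn, from left to right, this step is a haloboration of an alkyne, boron and the halogen adding to one side over four centres. On the left stand two molecules. One is a terminal alkyne, in which a triple bond joins C3, which carries an isopropyl group, to C6, which carries one hydrogen. The other is a borane: B1 carries a methyl group and two chlorine atoms, of which Cl7 is one. On the right stands a single molecule, an alkene with boron on one end and chlorine on the other. C3 carries the isopropyl group and Cl7, C6 carries its hydrogen and B1, and C6-C3 is a double bond. B1 carries the methyl group, the other chlorine and C6. As drawn, B1 and Cl7 stand on the same side of that double bond.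

All energies are electronic energies in the gas phase; the geometries come from B3LYP-D3(BJ)/def2-SVP and stay the same at both levels; reaction energies are differences between the separate, relaxed molecules of the two sides. For this step the calculation gives a reaction energy of -16.7 kcal/mol at M06-2X/def2-TZVP and of -17.8 kcal/mol at ωB97M-V/def2-TZVP, a shift of -1.1 kcal/mol. Over 62 counted steps of this class, the median shift is -1.2 kcal/mol, with eight of ten between -1.7 kcal/mol and -0.5 kcal/mol; this step is among those counted and lies inside that span. For a further step in this class, the reaction energy at ωB97M-V/def2-TZVP is estimated as the one at M06-2X/def2-TZVP less 1.2 kcal/mol; the margin is 0.7 kcal/mol, as far as that span reaches from the median; that margin is on the change of level alone. For this step the rule yields -16.7 kcal/mol less 1.2 kcal/mol, that is -17.9 kcal/mol; the value computed at ωB97M-V/def2-TZVP is -17.8 kcal/mol; 0.1 kcal/mol apart, inside the margin.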